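Let us begin with what the forecaster could see, and what it could not. It saw the drawn structures, the list of bonds that change, the method and the medium. It saw no number from the calculation. You are in the same position for the next few minutes, so look at the structures with me.

The starting molecule is `N#CC[C@@H:6]1[O:8][CH2:9]1`, a three-membered ring of C6, O8 and C9, with a chain on C6 that ends in a cyano group. The product is `N#CC[CH2:6][O+:8]=[CH-:9]`. What has to happen between the two? C6-C9 breaks, so the ring opens. C9-H9 breaks and C6-H9 forms, so a hydrogen moves from one ring carbon to its neighbour. In the product as drawn, O8 carries a formal positive charge and C9 a formal negative one. Nothing from outside takes part. The reacting atoms C6, H9 and C9 make a ring of three atoms at the transition state.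

How did the forecaster reason from there? The forecaster judged that the opened, charge-separated product should lie high in energy, and it reasoned that the transition state would therefore come late and look like the opened product. The forecaster thought that the cyano group, being removed from the reacting carbons by the chain, should leave the barrier close to that of an unsubstituted ring. The forecaster argued that C6-C9 would have to be essentially gone for H9 to bridge effectively, so it expected a well stretched C6-C9 distance at the saddle point. For C9-H9 it expected a bond that is clearly lengthened but still holding on, with H9 leaning toward C6. Weighing the relief of opening the ring against the poorly stabilized product and the need to cleave and transfer in one event, the forecaster expected a very costly step.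

Now to the calculation, geometry to begin with. Where do the bonds start? The calculation gives a C6-C9 distance of 1.47 Å at the reactant end of the path and a C9-H9 distance of 1.10 Å. At the saddle point it finds lengths of 1.18 Å for C6-H9 and 1.57 Å for C9-H9 and 1.88 Å for C6-C9 at the transition state. For the hydrogen, you can set this beside a C6-H9 distance of 1.10 Å at the product end of the path.

How far has each bond come? A word on definitions is needed here: bond orders are Wiberg bond orders in the IAO basis and charges are IAO charges, at B3LYP-D3(BJ)/def2-SVP. With that settled, the calculation finds that C6-H9 has made 72% of its change in bond order at the transition state, that C9-H9 has made 76% of its change in bond order, and that C6-C9 has made 68% of its change in bond order. On the average, the three forming and breaking bonds have made 72% of their change in bond order on average. The calculation also gives a synchronicity of 0.97 at the transition state, and along the path the bonds change in one stage. What about O8 and C9? The calculation gives a C9-O8 bond order of 1.01 at the transition state.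

Does charge pile up on the migrating hydrogen or on the carbon it leaves? The calculation starts from H9 with a charge of 0.13 e at the reactant end of the path and C9 with a charge of -0.07 e. At the saddle point it gives H9 with a charge of 0.18 e at the transition state and C9 with a charge of -0.11 e.

Now you need an energy, and with it a convention: barriers are counted from the minimum at the reactant end of the path; unless something else is named they are given in electronic energy, in the gas phase, at M06-2X/def2-TZVP//B3LYP-D3(BJ)/def2-SVP. How high is the climb? The calculation gives an 81.4 kcal/mol barrier in electronic energy above the minimum at the reactant end of the path at M06-2X/def2-TZVP//B3LYP-D3(BJ)/def2-SVP in the gas phase. And where does the path end? It gives a reaction energy of 50.9 kcal/mol in electronic energy between the minima at the two ends of the path at M06-2X/def2-TZVP//B3LYP-D3(BJ)/def2-SVP in the gas phase.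

That leaves the guesses, one by one. On the place of the saddle point along the path: the blind forecast that the transition state would be late holds: the saddle point is late. On the ring bond: the blind forecast of 2.05 Å for C6-C9 at the transition state came out 0.17 Å too long. On the bond that the hydrogen leaves: the forecast of 1.35 Å for C9-H9 came out 0.22 Å too short. On the energy: the blind forecast of 63.0 kcal/mol for the barrier in electronic energy above the minimum at the reactant end of the path at M06-2X/def2-TZVP//B3LYP-D3(BJ)/def2-SVP in the gas phase came out 18.4 kcal/mol too low.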